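`CN/[CH:1]=[NH+:9]\[CH2-:5].[CH4:7]`

Bonds to make and bonds to break, C5-C7, C1-H7 and C7-H7: you find them all in this reaction, `CN/[CH:1]=[NH+:9]\[CH2-:5].[CH4:7]>>CN[CH2:1][NH:9][CH2:5][CH3:7]`. The class of this step gathers steps that start from two molecules, drawn from a public data set and recomputed alike, in each of which, as here, a carbon-carbon bond forms, a carbon-hydrogen bond forms, a carbon-hydrogen bond breaks and a carbon-nitrogen double bond becomes a single bond. In the steps of one class the same bonds change and the same ones share an atom; the members have at most 10 non-hydrogen atoms. What are the two molecules you start from? One is methane, with C7 at its centre and four hydrogens around it, among them H7. The other is an open chain of five non-hydrogen atoms. Start at C1: what does it carry? It bears one hydrogen and a methylamino group, whose nitrogen has a methyl group and one hydrogen of its own. C1 is double-bonded to N9, and N9 bears one hydrogen and a formal positive charge. N9 is single-bonded to C5, a carbon with two hydrogens and a formal negative charge. What happens to these atoms in the step? C5-C7 forms, and C7 becomes a methyl carbon as C7-H7 breaks. C1-H7 forms, and C1-N9 drops to a single bond. And the product, what is new in it? It carries no formal charges, N9 now bears an ethyl group made of C5 and C7, and C1 now bears two hydrogens. Electronic energies in the gas phase, barriers from the separated molecules; both levels on geometries from B3LYP-D3(BJ)/def2-SVP. This step's barrier is 34.3 kcal/mol at B3LYP-D3(BJ)/def2-SVP and 36.5 kcal/mol at ωB97M-V/def2-TZVP: it moves by +2.2 kcal/mol. Among the 78 steps of its class computed alike the median move is +3.1 kcal/mol; between +1.0 kcal/mol and +6.3 kcal/mol lie eight of ten: this step lies inside that span. The class's median move, +3.1 kcal/mol, is smaller than the allowance: on a next step of this class computed alike it is the allowance that counts: 3.2 kcal/mol around the barrier at B3LYP-D3(BJ)/def2-SVP with the median added, as in eight of ten or more of these steps. Taken as it is, this step's barrier at B3LYP-D3(BJ)/def2-SVP misses the one at ωB97M-V/def2-TZVP by 2.2 kcal/mol; once the median is added the distance is 0.9 kcal/mol (the sum: 37.4 kcal/mol): within the allowance. This step is one of the 78 steps counted.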